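I start with what the forecaster could see. It had the two drawn structures, the list of bonds that change, the method and the medium. It had no energy, no distance, no bond order. I put myself in the same seat before I look at anything else.

The reactant is `C[N:2]([C:6]#[C:8]O)[CH3:4]`. N2 carries two methyl groups and is joined to C6. C6 is triply bonded to C8, and C8 bears the hydroxyl group. The product is `[H]/[O+]=[C-:8]/[C:6](=[N:2]\C)[CH3:4]`. I compare the two atom by atom. The methyl carbon C4 sat on N2. Now it sits on C6. So C4-N2 breaks and C4-C6 forms. N2-C6 rises to a double bond, C6-C8 drops from a triple to a single bond, and the bond from C8 to the oxygen becomes double as drawn. C8 keeps only C6 and the oxygen as neighbours. The methyl group has moved over by one atom. C4, N2 and C6 make up a three-membered ring at the saddle point, and C6-C8 lies outside that ring.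

Now the forecast. The forecaster pictured C4 bridging N2 and C6 with both partial bonds long. It reasoned that a methyl group migrates poorly because it has no extra orbital to hold the bridge together. It thought that the lone pair on nitrogen could help a little by starting the imine double bond as C4 leaves. It thought that nothing on the receiving side invites the methyl group. From this the forecaster expected the barrier to be high. The forecaster judged the product to be a carbene lying above the reactant, so the step should cost energy. An energy-costing step, it argued, should place the saddle point toward the product. It therefore expected a late transition state. The new bond to C6 should then be on its way to formed, and the bond to N2 should be stretched past its normal length. It expected C4 to lie slightly closer to N2 than to C6.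

That is the forecast. Now I go through the calculation, geometry to begin with.

I take the breaking bond. The optimised reactant has a C4-N2 distance of 1.45 Å at the reactant end of the path. At the saddle point I find a C4-N2 distance of 1.90 Å at the transition state. On this length, the forecast of 1.90 Å for C4-N2 came out exactly right, which counts as a hit.

Next the forming bond. The saddle point shows a C4-C6 distance of 1.75 Å, and the finished bond is a C4-C6 distance of 1.51 Å at the product end of the path. The blind forecast of 1.95 Å for C4-C6 at the transition state came out 0.20 Å too long.

Distances are one ruler. Bond orders are another, and I need a convention for them: the bond orders are of Wiberg's kind, in the IAO basis and the charges are IAO charges, at B3LYP-D3(BJ)/def2-SVP. The bridge carries a C4-C6 bond order of 0.52 at the transition state and a C4-N2 bond order of 0.47. Around it I read an N2-C6 bond order of 1.23 and a C6-C8 bond order of 2.00.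

How far along is that? C4-C6 has covered 51% of the way to its product bond order. C4-N2 has covered 54% of the way to its product bond order. On average the two forming and breaking bonds stand at 53% of their change in bond order. As for the course of the path, the path has a single stage.

Where does the saddle point sit, then? The blind forecast that the transition state would be late does not hold: this is a central transition state.

Energies remain. I fix the convention once: the level is ωB97M-V/def2-TZVP//B3LYP-D3(BJ)/def2-SVP in the gas phase and the energies are given in electronic energy, unless something else is named; a barrier is counted from the minimum at the reactant end of the path. The two ends of the path are separated by a reaction energy in electronic energy between the minima at the two ends of the path at ωB97M-V/def2-TZVP//B3LYP-D3(BJ)/def2-SVP in the gas phase that comes to 3.9 kcal/mol. The climb to the bridged structure comes out as a barrier in electronic energy above the minimum at the reactant end of the path at ωB97M-V/def2-TZVP//B3LYP-D3(BJ)/def2-SVP in the gas phase that comes to 74.6 kcal/mol. For this height, the blind forecast of 52.0 kcal/mol for the barrier in electronic energy above the minimum at the reactant end of the path at ωB97M-V/def2-TZVP//B3LYP-D3(BJ)/def2-SVP in the gas phase came out 22.6 kcal/mol too low.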